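Look with me at what sits on and next to the reacting atoms in `[H]/[N:1]=[C:7](/[CH:5]=[C:8](/C)[NH2:10])[CH2:4]C>>C[CH3:4].[H]/[N:10]=[C:8](\C)[CH:5]=[C:7]=[NH:1]`: C7 carries an ethyl group through its methylene carbon C4 and a double bond to the imine nitrogen N1, while C8 carries a methyl group and the amino nitrogen N10. In this step a carbon-hydrogen bond forms, a carbon-carbon bond breaks, a hydrogen-nitrogen bond breaks, a carbon-carbon single bond becomes a double bond, a carbon-nitrogen single bond becomes a double bond and a carbon-carbon double bond becomes a single bond; the steps of its class, steps that start from one molecule, taken from a public data set and computed anew, all share this pattern of bonds between the same elements. Of a structure only the changing bonds, and which of them have an atom in common, decide on membership; 9 non-hydrogen atoms is the largest member's size. What are you looking at in the reactant? One open chain, with C5, a carbon bearing a single hydrogen, standing between C7 and C8 and drawn with a double bond to C8. Where does H10 start? On N10, as one of its two hydrogens. Where does it end? On C4: N10-H10 breaks and C4-H10 forms. C4-C7 breaks as well, and the ethyl group leaves the chain as ethane, `CC`. And inside the chain? C8-N10 rises to a double bond, C8-C5 drops to a single bond, and C7-C5 rises to a double bond. At the saddle point six of the seven named atoms form a ring, and the seventh lies outside it. What is new in the other product, `[H]/[N:10]=[C:8](\C)[CH:5]=[C:7]=[NH:1]`? N10 is now an imine nitrogen bearing one hydrogen, and C7 stands between two double bonds, to C5 and to N1. Both barriers are electronic energies in the gas phase, counted from the minimum at the reactant end of the path, on geometries from B3LYP-D3(BJ)/def2-SVP. This step's barrier reads 65.2 kcal/mol at B3LYP-D3(BJ)/def2-SVP and 71.6 kcal/mol at ωB97M-V/def2-TZVP, a move by +6.4 kcal/mol. For that change the class's median is +6.8 kcal/mol over 30 steps computed alike; eight of ten lie between +3.5 kcal/mol and +9.2 kcal/mol; this step lies inside that span. The barrier at ωB97M-V/def2-TZVP of a next step computed alike is estimated by its barrier at B3LYP-D3(BJ)/def2-SVP with the class's median added, give or take 3.3 kcal/mol: eight of ten or more of the counted steps lay inside. This step's own barriers, 65.2 kcal/mol at B3LYP-D3(BJ)/def2-SVP and 71.6 kcal/mol at ωB97M-V/def2-TZVP, differ by 6.4 kcal/mol; once the median is added the distance is 0.4 kcal/mol (the sum: 72.0 kcal/mol): within the allowance. This step is itself among the 30 steps counted.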